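Which orientation of the azide `[N-:9]=[N+:6]=[N:4]c1c(F)c(F)c(F)c(F)c1F` across the double bond of the alkene `C[C:8](C)=[CH:5]CC#N` has the computed barrier of lesser height, and what sets its transition state apart from the other one?

Both paths start from these same two molecules, and both end in a five-membered ring made of the three azide nitrogens and the two alkene carbons. They differ in which nitrogen end meets which carbon. N4 is the nitrogen that bears the pentafluorophenyl ring, N6 is the central nitrogen and N9 is the terminal one. C5 is the alkene carbon that bears one hydrogen and the cyanomethyl arm, and C8 is the alkene carbon that bears the two methyl groups.

One path, the methyl-bearing carbon at terminal nitrogen path, is drawn `Fc1c(F)c(F)c([N:4]=[N+:6]=[N-:9])c(F)c1F.C[C:8](C)=[CH:5]CC#N>>C[C:8]1(C)[N:9]=[N:6][N:4](c2c(F)c(F)c(F)c(F)c2F)[C@H:5]1CC#N`: N4-C5 and N9-C8 form. The other, the methyl-bearing carbon at substituted nitrogen path, is drawn `Fc1c(F)c(F)c([N:4]=[N+:6]=[N-:9])c(F)c1F.C[C:8](C)=[CH:5]CC#N>>C[C:8]1(C)[N:4](c2c(F)c(F)c(F)c(F)c2F)[N:6]=[N:9][C@@H:5]1CC#N`: N4-C8 and N9-C5 form. On either path C5-C8 drops to a single bond, and N4-N6 drops to a single bond as well. The two products differ in what stands next to N4: C5 with its cyanomethyl arm in one ring, C8 with its two methyl groups in the other.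

Three things are open. How far apart are the atoms of each new bond at the transition state? How high is each barrier? And in what do the two saddle points differ, beyond those distances?

For the atoms at the saddle points, the charges are IAO charges and the bond orders are of Wiberg's kind, in the IAO basis, at B3LYP-D3(BJ)/def2-SVP. Take the path that joins N9 to C8. The five reacting atoms form a ring at its transition state, and N9-C8 at the transition state of the methyl-bearing carbon at terminal nitrogen path, 2.09 Å, is shorter than N4-C5, 2.18 Å. The path that joins N9 to C5 also has a ring of five reacting atoms at its transition state, and there N4-C8 at the transition state of the methyl-bearing carbon at substituted nitrogen path, 2.23 Å, is longer than N9-C5, 2.07 Å.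

Now the heights of the two saddle points. On energies, the setting, unless another is named: electronic energy, ωB97M-V/def2-TZVP//B3LYP-D3(BJ)/def2-SVP, the gas phase, with a barrier measured from the separated molecules. Setting the two paths side by side, from the methyl-bearing carbon at terminal nitrogen path to the methyl-bearing carbon at substituted nitrogen path the barrier in electronic energy above the separated molecules at ωB97M-V/def2-TZVP//B3LYP-D3(BJ)/def2-SVP in the gas phase goes down by 1.2 kcal/mol, from 17.2 kcal/mol to 16.0 kcal/mol. The methyl-bearing carbon at substituted nitrogen path is favoured over the methyl-bearing carbon at terminal nitrogen path, of the paths computed.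

Next, what separates the two transition states. Position along the path is one question, and here the transition state is early in both paths. The azide nitrogens are a second: the two paths are about the same in the charge on N4 and the charge on N9, all at the transition state. The alkene carbons are the third place to look. The path that joins N9 to C8 carries -0.09 e on C5 at the transition state of the methyl-bearing carbon at terminal nitrogen path and 0.04 e on C8. The path that joins N9 to C5 carries -0.14 e on C5 at the transition state of the methyl-bearing carbon at substituted nitrogen path and 0.09 e on C8.

The two products come next: the reaction energy in electronic energy between the separate, relaxed molecules of the two sides at ωB97M-V/def2-TZVP//B3LYP-D3(BJ)/def2-SVP in the gas phase on the methyl-bearing carbon at terminal nitrogen path, -33.8 kcal/mol, and that on the methyl-bearing carbon at substituted nitrogen path, -34.3 kcal/mol, are about the same. The two barriers can be read once more on a second footing: the barrier in electronic energy above the separated molecules at B3LYP-D3(BJ)/def2-SVP in the gas phase on the methyl-bearing carbon at terminal nitrogen path, 10.3 kcal/mol, is higher than that on the methyl-bearing carbon at substituted nitrogen path, 8.5 kcal/mol.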